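Let us start with what is drawn on the board: `C[C:6](c1ccccc1F)=[CH2:7].C[C:10](=[O:2])[O:5][OH:4]>>C[C@:6]1(c2ccccc2F)[CH2:7][O:4]1.C[C:10]([OH:2])=[O:5]`. C6 carries a methyl group and an aryl ring with a fluorine next to the point of attachment, while C7 is a bare methylene end. O4 is the outer oxygen of the second reactant. It holds H4 and is joined to O5, and O5 sits on C10, which also bears O2 and a methyl group. C7-O4 and C6-O4 form. O4-O5 and O4-H4 break, and H4-O2 forms. C7-C6 drops to a single bond, O5-C10 rises to a double bond and C10-O2 drops to a single bond. As drawn, from left to right, this step is an epoxidation of an alkene by a peracid (the Prilezhaev reaction).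

What should we look for from the structures alone? The forecaster reasoned that the methyl and aryl groups on C6 would push electron density into the double bond. It reasoned that both groups would stabilise the positive charge developing on C6. The forecaster thought the ortho fluorine would nudge the barrier slightly upward. The forecaster judged that the methyl group would remain the dominant influence. It expected an easy oxygen transfer. For the energy of the whole step, the forecaster reasoned that a weak oxygen-oxygen bond and a carbon-carbon pi bond would be traded for two strong carbon-oxygen single bonds and a carbonyl, though it was mistaken in counting that carbonyl, which only replaces the peracid's own. It expected a strongly downhill step with the lost aryl conjugation at C6 trimming it a little.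

So how high is the climb? We need one convention before we write any number: energies are given in electronic energy at ωB97M-V/def2-TZVP//B3LYP-D3(BJ)/def2-SVP in the gas phase, unless something else is named, and a barrier is counted from the separated molecules. The calculation finds a 24.3 kcal/mol barrier in electronic energy above the separated molecules at ωB97M-V/def2-TZVP//B3LYP-D3(BJ)/def2-SVP in the gas phase. On that barrier, the blind forecast of 16.0 kcal/mol for the barrier in electronic energy above the separated molecules at ωB97M-V/def2-TZVP//B3LYP-D3(BJ)/def2-SVP in the gas phase was 8.3 kcal/mol too low.

Now we keep the same saddle point and change the kind of energy. Next on the board stands a 24.5 kcal/mol barrier in electronic energy with zero-point energy above the separated molecules at ωB97M-V/def2-TZVP//B3LYP-D3(BJ)/def2-SVP in the gas phase. The enthalpy of activation is the difference in enthalpy between the saddle point and the separated molecules, with the vibrational, rotational and translational energy of each included. For this step we write a 24.5 kcal/mol barrier in enthalpy above the separated molecules at ωB97M-V/def2-TZVP//B3LYP-D3(BJ)/def2-SVP in the gas phase. Free energy brings a 35.7 kcal/mol barrier in free energy (harmonic, 1 atm) above the separated molecules at ωB97M-V/def2-TZVP//B3LYP-D3(BJ)/def2-SVP in the gas phase. Turning to the low modes, we have a 37.4 kcal/mol barrier in free energy (low modes after Grimme, 1 atm) above the separated molecules at ωB97M-V/def2-TZVP//B3LYP-D3(BJ)/def2-SVP in the gas phase. The other standard state gives a 33.8 kcal/mol barrier in free energy (harmonic, 1 M) above the separated molecules at ωB97M-V/def2-TZVP//B3LYP-D3(BJ)/def2-SVP in the gas phase. Its counterpart for the low modes is a 35.5 kcal/mol barrier in free energy (low modes after Grimme, 1 M) above the separated molecules at ωB97M-V/def2-TZVP//B3LYP-D3(BJ)/def2-SVP in the gas phase.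

What about the level of theory? On the geometries optimised at B3LYP-D3(BJ)/def2-SVP, the saddle point's and those of the minima on both sides, the barrier in electronic energy above the separated molecules in the gas phase comes to 11.3 kcal/mol at B3LYP-D3(BJ)/def2-SVP, 12.9 kcal/mol at B3LYP-D3(BJ)/def2-TZVP, 25.2 kcal/mol at M06-2X/6-31G(d) and 24.3 kcal/mol at ωB97M-V/def2-TZVP. Two shifts belong beside that line. Set against B3LYP-D3(BJ)/def2-SVP, B3LYP-D3(BJ)/def2-TZVP//B3LYP-D3(BJ)/def2-SVP raises the barrier, counted from the separated molecules, by 1.6 kcal/mol, both in electronic energy in the gas phase. Beside it, set against B3LYP-D3(BJ)/def2-SVP, M06-2X/6-31G(d)//B3LYP-D3(BJ)/def2-SVP raises the barrier, counted from the separated molecules, by 13.9 kcal/mol, both in electronic energy in the gas phase.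

Last come the continuum models. We start with acetonitrile: going from the gas phase to a conductor-like polarizable continuum model of acetonitrile at B3LYP-D3(BJ)/def2-SVP, in electronic energy, lowers the barrier, counted from the separated molecules, by 2.4 kcal/mol. Staying with acetonitrile, going from the gas phase to the SMD (solvation model based on density) continuum model of acetonitrile at B3LYP-D3(BJ)/def2-SVP, in electronic energy, lowers the barrier, counted from the separated molecules, by 1.4 kcal/mol. Turning to toluene, going from the gas phase to a conductor-like polarizable continuum model of toluene at B3LYP-D3(BJ)/def2-SVP, in electronic energy, lowers the barrier, counted from the separated molecules, by 1.2 kcal/mol. Still with toluene, going from the gas phase to the SMD (solvation model based on density) continuum model of toluene at B3LYP-D3(BJ)/def2-SVP, in electronic energy, moves the barrier, counted from the separated molecules, by 0.3 kcal/mol, which counts as about the same.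

And where does the step lead? The path closes with a reaction energy in electronic energy between the minima at the two ends of the path at B3LYP-D3(BJ)/def2-SVP in the gas phase that comes to -49.7 kcal/mol. We also note a reaction energy in electronic energy between the minima at the two ends of the path at ωB97M-V/def2-TZVP//B3LYP-D3(BJ)/def2-SVP in the gas phase that comes to -51.3 kcal/mol. The calculation adds a reaction energy in electronic energy between the separate, relaxed molecules of the two sides at ωB97M-V/def2-TZVP//B3LYP-D3(BJ)/def2-SVP in the gas phase that comes to -51.2 kcal/mol. The blind forecast of -50.0 kcal/mol for the reaction energy in electronic energy between the separate, relaxed molecules of the two sides at ωB97M-V/def2-TZVP//B3LYP-D3(BJ)/def2-SVP in the gas phase was 1.2 kcal/mol too high, which counts as a hit.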